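`N#C/[CH:4]=[CH:3]/[CH:7]=[CH2:2].C1CC[C:9](=[S:8])CC1`

The bonds to be made are C4-C9 and C2-S8, in `N#C/[CH:4]=[CH:3]/[CH:7]=[CH2:2].C1CC[C:9](=[S:8])CC1>>N#C[C@H:4]1[CH:3]=[CH:7][CH2:2][S:8][C:9]12CCCCC2`. The step drawn here, read from left to right, is a hetero-Diels-Alder reaction of a diene with a thiocarbonyl compound.

What reacts on the left? One molecule is the open chain `[CH2:2]=[CH:7]/[CH:3]=[CH:4]/C#N`, whose two carbon-carbon double bonds, C4-C3 and C7-C2, are joined through the single bond C3-C7. The cyano group stands on C4 beside one hydrogen, and C2 is a methylene end. The other molecule is cyclohexanethione, `[S:8]=[C:9]1CCCCC1`, a ring of six carbon atoms, one of which carries a doubly bonded sulfur. That ring carbon is C9, bound to S8 and to two methylene carbons of the ring.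

What stands on the right? There is one product, `N#C[C@H:4]1[CH:3]=[CH:7][CH2:2][S:8][C:9]12CCCCC2`, with two rings of six atoms that share one carbon: one ring is all carbon, and the other holds a sulfur atom. The shared carbon is C9, which bears S8, C4 and the two methylene carbons of its old ring. S8 bridges C2 and C9, and C4 is drawn as a stereocentre, with the cyano group and one hydrogen.

What becomes of the bonds already there? The drawing shows none lost outright. C9-S8 drops to a single bond. C4-C3 and C7-C2 each drop to a single bond, and C3-C7 rises to a double bond.

All energies are electronic energies in the gas phase; a reaction energy is the difference between the separate, relaxed molecules of the two sides; both levels are run on one set of geometries, from B3LYP-D3(BJ)/def2-SVP. This step's reaction energy is -30.2 kcal/mol at B3LYP-D3(BJ)/def2-SVP and -34.5 kcal/mol at ωB97M-V/def2-TZVP: a shift of -4.3 kcal/mol. For this class (160 counted steps), shifts run from -5.9 kcal/mol to -1.6 kcal/mol in eight cases of ten, with a median of -3.8 kcal/mol; this step, one of those counted, lies inside that span. With a further step of this class in hand, the reaction energy at ωB97M-V/def2-TZVP is estimated as the one at B3LYP-D3(BJ)/def2-SVP less 3.8 kcal/mol, give or take 2.2 kcal/mol, as far as that span reaches from the median; that margin is on the change of level alone; a margin of more than half the median (2.2 kcal/mol on 3.8 kcal/mol) leaves the sign of the shift settled in eight cases of ten and its size open between -5.9 kcal/mol and -1.6 kcal/mol: what carries over is which way, not how far. For this step the rule yields -30.2 kcal/mol less 3.8 kcal/mol, that is -34.0 kcal/mol; at ωB97M-V/def2-TZVP the calculation gives -34.5 kcal/mol; the difference, 0.5 kcal/mol, is inside the margin; if the 3.8 kcal/mol is left out, the gap comes to 4.3 kcal/mol.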